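Bonds to make and break in `CC[C:4]#[N+:2][N-:9]C.FC(F)(F)[C:8]#[CH:7]>>CC[c:4]1[n:2][n:9](C)[c:8](C(F)(F)F)[cH:7]1`: C4-C7 and N9-C8 are the new bonds, and no atom pair comes apart. The step drawn here, read from left to right, is a 1,3-dipolar cycloaddition of a nitrile imine to an alkyne.

Take the left-hand molecule, `CC[C:4]#[N+:2][N-:9]C`. It is an open chain of one carbon and two nitrogens. C4 carries an ethyl group and a triple bond to N2. N2 carries the formal plus charge and a single bond to N9. N9 carries the formal minus charge and a methyl group. The ends of this chain are C4 and N9; N2 stands in the middle and takes no new bond.

The other molecule, `FC(F)(F)[C:8]#[CH:7]`, is a terminal alkyne. C7 and C8 are joined by a triple bond, C7 bears a hydrogen, and C8 bears the trifluoromethyl group. That makes five labelled atoms in all, three from the chain and two from the alkyne.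

The pairing as drawn is C4 with C7 and N9 with C8. The ethyl-bearing carbon meets the hydrogen-bearing carbon, and the methyl-bearing nitrogen meets the carbon with the trifluoromethyl group. C4-N2 and C7-C8 are drawn as triple bonds on the left and as ring bonds on the right. N2 and N9 remain neighbours.

What is new in the product, `CC[c:4]1[n:2][n:9](C)[c:8](C(F)(F)F)[cH:7]1`, is a five-membered ring closed by C4-C7 and N9-C8, with the two nitrogens adjacent and the formal charges gone. Each reacting atom keeps its group: ethyl on C4, hydrogen on C7, trifluoromethyl on C8, methyl on N9, and nothing beyond the ring bonds on N2.

Electronic energies in the gas phase, barriers from the complex of the two partners; both levels on geometries from B3LYP-D3(BJ)/def2-SVP. From the separated molecules this step's barrier at B3LYP-D3(BJ)/def2-SVP reads -1.6 kcal/mol: the minus sign means that the saddle point lies below them; they first bind to a complex 6.0 kcal/mol below them, and from that complex the barriers here are counted. The depth of the complex is no sharp number here: in a double-zeta basis close partners borrow each other's basis functions, and that lowers both the complex and the transition state by a few kcal/mol against the separated molecules. +0.9 kcal/mol: by so much this step's barrier moves from B3LYP-D3(BJ)/def2-SVP, 4.4 kcal/mol, to B3LYP-D3(BJ)/def2-TZVP, 5.3 kcal/mol. Of its class 153 steps are computed alike: for them that move has a median of +0.8 kcal/mol, and eight of ten lie between 0.0 kcal/mol and +1.3 kcal/mol: this step lies inside that span. What to allow for on a next step of this class computed alike: 0.8 kcal/mol around the barrier at B3LYP-D3(BJ)/def2-SVP with the class's median added, as in eight of ten or more of these steps. For this step too the sum came within the allowance: 5.2 kcal/mol, 0.1 kcal/mol from its barrier at B3LYP-D3(BJ)/def2-TZVP; without the median added the miss is 0.9 kcal/mol; this step is itself among the 153 steps counted.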